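`COC[C:2]1=[CH:5][C@@H:3](C)[S:1](=O)(=O)[CH2:7]1`

On the left-hand side of the reaction a methyl group sits on C3, a methoxymethyl group sits on C2, and S1 carries two oxo groups: `COC[C:2]1=[CH:5][C@@H:3](C)[S:1](=O)(=O)[CH2:7]1>>COC[C:2](/[CH:5]=[CH:3]\C)=[CH2:7].O=[S:1]=O`. As drawn, from left to right, this step is a cheletropic loss of sulfur dioxide from a 3-sulfolene to a diene. The reactant `COC[C:2]1=[CH:5][C@@H:3](C)[S:1](=O)(=O)[CH2:7]1` is a cyclic sulfone whose five-membered ring holds one sulfur atom and four carbon atoms. On the product side stand two separate molecules, the open-chain diene `[CH2:7]=[C:2](/[CH:5]=[CH:3]\C)COC` and sulfur dioxide `O=[S:1]=O`. In the ring, S1 is bonded to C3 and C7, and the double bond joins C2 and C5. C3 is a stereocentre bearing one hydrogen, and C7 is a methylene carbon. The bonds C3-S1 and C7-S1 both break, so S1 departs with its two oxygen atoms and the four ring carbons remain as the open chain C7, C2, C5, C3. Within that chain, C3-C5 rises to a double bond, C2-C7 rises to a double bond, and C5-C2 drops to a single bond. The new C3-C5 double bond is drawn cis, with C2 and the methyl group on the same side. C7 becomes a methylene end of the diene, and the stereocentre at C3 is gone on the product side. Everything here is at B3LYP-D3(BJ)/def2-SVP in the gas phase, the geometries and harmonic frequencies too; both reaction energies are differences between the separate, relaxed molecules of the two sides, product side less reactant side; throughout this class one molecule becomes two. In electronic energy the reaction energy is 11.3 kcal/mol, with zero-point energy 8.2 kcal/mol: this step's correction comes to -3.1 kcal/mol. Zero-point energy is what vibrations hold even at absolute zero; two molecules made from one have fewer vibrations together than the one had. Over all 8,144 computed steps in which one molecule becomes two, whatever their class, none larger than 24 non-hydrogen atoms, the corrections have their median at -3.8 kcal/mol; -5.0 kcal/mol to -2.4 kcal/mol holds four in five; without a class to go by, the estimate is the electronic reaction energy less 3.8 kcal/mol, give or take 1.4 kcal/mol. Within the class, over 493 counted steps, the correction has its median at -3.5 kcal/mol; -3.8 kcal/mol to -3.2 kcal/mol holds four of five; the step told here stands over that range. For a further step of the class: take 3.5 kcal/mol off its electronic reaction energy to obtain the one with zero-point energy; margin 0.3 kcal/mol, that range's farthest reach from its median; such a margin covers the correction alone and says nothing of how accurate either reaction energy is. Worked on this step, the rule by the count of molecules gives 7.5 kcal/mol; computed: 8.2 kcal/mol; 0.7 kcal/mol apart, inside the count's margin of 1.4 kcal/mol. The class's rule yields 11.3 kcal/mol less 3.5 kcal/mol, that is 7.8 kcal/mol, and leaves 0.4 kcal/mol to the computed 8.2 kcal/mol: outside the class's margin of 0.3 kcal/mol; on this step the class's rule is the closer of the two. B3LYP-D3(BJ)/def2-SVP puts this step's electronic reaction energy too low: on the same geometries ωB97M-V/def2-TZVP gives +21.5 kcal/mol.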